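The bonds to make and break come straight off the drawing, `CO[C@H:6]1[CH:11]=[C:5](C(=O)/C=C/c2ccc3ccccc3c2)[CH:2]=[CH:12][C@@H:1]1[O:9][C:7](C)=[O:13]>>CO[c:6]1[cH:11][c:5](C(=O)/C=C/c2ccc3ccccc3c2)[cH:2][cH:12][cH:1]1.C[C:7](=[O:9])[OH:13]`: O13-H6 forms, and C1-O9 and C6-H6 break. This is a loss of acetic acid from an acetate.

The ring in the reactant has six carbons and two double bonds, and on the product side it is a benzene ring. C6 carries H6 and a methoxy group. Its neighbour C1 carries the acetate through O9. C5 bears the ketone of the side chain with the naphthalene ring. H6 goes to O13, the carbonyl oxygen of that same acetate, and O9 stays bonded to C7 in the acid. Inside the acetate, C7-O13 drops to a single bond and O9-C7 becomes a double bond. So a hydrogen and an oxygen leave two neighbouring ring carbons in the same step.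

How far has each of the three bonds changed at the saddle point? Has the ring carbon-oxygen bond opened more than the carbon-hydrogen bond? How much of the new O13-H6 bond is there? And what does the ring look like at that point?

The two bonds that break show C1-O9 measuring 1.45 Å at the path's start and C6-H6 measuring 1.10 Å at the path's start. The saddle point has lengths of 1.45 Å for O13-H6 and 1.93 Å for C1-O9 and 1.24 Å for C6-H6. The acetic acid shows O13-H6 of length 0.97 Å in the path's last minimum.

For the next numbers, bond orders are Wiberg's, computed with GFN2-xTB. Around H6 the saddle point has a C6-H6 bond order of 0.54 in the transition state and an O13-H6 bond order of 0.24. The ring carbon-oxygen bond shows a C1-O9 bond order of 0.39.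

What of the acetate, where C7-O13 and O9-C7 trade their drawn roles? Its two carbon-oxygen bonds come to a C7-O13 bond order of 1.48 and an O9-C7 bond order of 1.42.

Now the ring. In the reactant C6-C1, C12-C1 and C6-C11 are drawn single, and C11-C5 and C2-C12 are drawn double. At the saddle point the single ones show a C6-C1 bond order of 1.10 in the transition state, a C12-C1 bond order of 1.22 and a C6-C11 bond order of 1.13. The double ones show a C11-C5 bond order of 1.55 and a C2-C12 bond order of 1.64.

How high does the barrier lie? For the energies, the measure is gas-phase electronic energy, from the minimum on the reactant side. Both energies and geometries were computed with a neural network potential, OrbMol v2. The potential imitates ωB97M-V/def2-TZVPD. Every electronic energy includes a correction from a small network trained on similar steps at the potential's target DFT level. The climb comes out as a barrier of 31.3 kcal/mol. The barrier is that of a single initial conformer.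

And what of the products? The step closes with a reaction energy that comes to -32.0 kcal/mol between the minima at either end, with the products together as one complex. Electronic energies contain no zero-point energy, while a hydrogen moves in this step.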